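`CC(C)/[CH:7]=[S+:2]/[O-:9].C/[CH:1]=[CH:8]/C(F)(F)F`

Take the drawing and look at what sits on the reacting atoms. What does the sulfine bring? C7 carries an isopropyl group and one hydrogen, and it is double-bonded to S2. S2 holds the positive formal charge, and O9, bonded to S2, holds the negative one. What does the alkene bring? C1 carries a methyl group, C8 carries a trifluoromethyl group, and a double bond joins C1 to C8. Here is the whole reaction as drawn: `CC(C)/[CH:7]=[S+:2]/[O-:9].C/[CH:1]=[CH:8]/C(F)(F)F>>CC(C)[C@H:7]1[S:2][O:9][C@H:8](C(F)(F)F)[C@H:1]1C`.

As drawn, from left to right, this step is a 1,3-dipolar cycloaddition of a sulfine (a thiocarbonyl oxide) to an alkene.

Now read the right-hand side. The product holds a five-membered ring. Walk around it and you meet C7, S2, O9, C8 and C1, then C7 again. You can see which way round the alkene has gone in: the carbon with the methyl group is bonded to the carbon with the isopropyl group, and the carbon with the trifluoromethyl group is bonded to oxygen. Two new bonds form, C7-C1 and O9-C8. C7-S2 drops to a single bond, and C1-C8 drops to a single bond.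

What stays open? You want to know where the transition state lies, how high the barrier is, and how the two new bonds share out their change. Let us walk the path from the reactant end, and fix our terms on the way in: the level is B3LYP-D3(BJ)/def2-SVP in the gas phase and the energies are given in electronic energy, unless something else is named; a barrier is counted from the complex of the two partners. Bond orders are Wiberg bond orders in the IAO basis and charges are IAO charges.

Look at the atom pairs C7 and C1, and O9 and C8: at 1% of the stretch of the path in which the bonds change the electronic energy at B3LYP-D3(BJ)/def2-SVP in the gas phase is 8.6 kcal/mol above the complex of the two partners, with C7-C1 at 2.73 Å (bond order 0.05), O9-C8 at 2.57 Å (0.06).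

Where does the transition state lie? The transition state lies at 51% of the stretch of the path in which the bonds change, and judged by how far the bond changes have come, the transition state is early.

How high is the barrier? The calculation gives a 19.1 kcal/mol barrier in electronic energy above the complex of the two partners at B3LYP-D3(BJ)/def2-SVP in the gas phase, and next to that comes a 27.0 kcal/mol barrier in electronic energy above the complex of the two partners at ωB97M-V/def2-TZVP//B3LYP-D3(BJ)/def2-SVP in the gas phase.

Do the two new bonds change together, or one after the other? C7-C1 is half changed at 56% of the stretch of the path in which the bonds change, and O9-C8 is half changed at 61% of that stretch.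

What shape does the path have as a whole? The path has a single stage.

Now turn to C7-C1 and O9-C8 once again: at 99% of the stretch of the path in which the bonds change the electronic energy at B3LYP-D3(BJ)/def2-SVP in the gas phase is 17.9 kcal/mol below the complex of the two partners, with C7-C1 at 1.66 Å (bond order 0.94), O9-C8 at 1.57 Å (0.90).

At 99% of that stretch the path is not yet at its end: the energy there lies 12.1 kcal/mol above the minimum at the product end of the path. The step has a reaction energy in electronic energy between the minima at the two ends of the path at B3LYP-D3(BJ)/def2-SVP in the gas phase that comes to -30.0 kcal/mol. Oxidised sulfur needs a larger basis than def2-SVP. B3LYP-D3(BJ)/def2-SVP puts this step's reaction energy too low: on the same geometries ωB97M-V/def2-TZVP gives -25.4 kcal/mol.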